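Note to self, groups at the reacting atoms, with the reaction as drawn: `CC[C:3](C)=[C:1]=O.C1[CH:9]=[CH:2]1>>CC[C@@:3]1(C)[C:1](=O)[C@@H:9]2C[C@H:2]12`. C3 carries an ethyl group and a methyl group and is double-bonded to C1, and C1 is double-bonded to oxygen; that makes the left-hand molecule the ketene `CC[C:3](C)=[C:1]=O`. C9 and C2 each carry one hydrogen, are double-bonded to each other, and are both tied to one methylene carbon. The partner `[CH:2]1=[CH:9]C1` is a three-membered ring with one double bond. As drawn, from left to right, this step is a [2+2] cycloaddition of a ketene with an alkene to a cyclobutanone. The product `CC[C@@:3]1(C)[C:1](=O)[C@@H:9]2C[C@@H:2]21` has two fused rings, a four-membered ketone ring and a three-membered ring. C3-C2 is a new bond, and C1-C9 is a new bond. Nothing is gone outright: C3-C1 drops to a single bond, and C9-C2 drops to a single bond. The ketone ring runs C3, C1, C9, C2, with C1 as its carbonyl carbon. C3 now bears ethyl, methyl, C1 and C2, and the methylene bridges C9 and C2. The two levels differ in how the energy is computed, not in the structures: the geometries are those of B3LYP-D3(BJ)/def2-SVP; all energies are electronic energies in the gas phase; each reaction energy is taken between the separate, relaxed molecules of the two sides. From B3LYP/def2-SVP to B3LYP-D3(BJ)/def2-SVP this step's reaction energy goes from -49.3 kcal/mol to -56.0 kcal/mol; the shift is -6.7 kcal/mol. In this class, with 85 steps counted, the shift has its median at -6.2 kcal/mol; -7.5 kcal/mol to -5.0 kcal/mol holds eight of ten; this step is among those counted and lies inside that span. For a further step of this class, the estimate of the reaction energy at B3LYP-D3(BJ)/def2-SVP is the value at B3LYP/def2-SVP less 6.2 kcal/mol, give or take 1.3 kcal/mol, as far as that span reaches from the median; the margin is on the shift between the two levels alone, not on how accurate either level is. For this step the rule yields -49.3 kcal/mol less 6.2 kcal/mol, that is -55.5 kcal/mol; the calculation at B3LYP-D3(BJ)/def2-SVP has -56.0 kcal/mol, a gap of 0.5 kcal/mol, inside the margin.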